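A: Here is the problem. Take `C#[C:2][C:5](=O)CC[CH:7]=O>>O=[C:7]1CC[C:5]1=O.C#[CH:2]`: an open-chain keto-aldehyde that bears an ethynyl group gives a four-membered ring dione and acetylene. The level is B3LYP-D3/TZVP in the gas phase and the energies are given in electronic energy, unless something else is named; a barrier is counted from the reactant as the data set optimised it on its own. The energies are the RGD1 data set's own, at B3LYP-D3/TZVP; the set assigned the saddle point to this reaction with a trained classifier and reports no path followed from it at a DFT level; bond orders and charges are ours, at B3LYP-D3(BJ)/def2-SVP on the data set's geometries. How high is the barrier, and what is the reaction energy?

B: Read the structures for me. Which bonds change?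

A: In the reactant `C#[C:2][C:5](=O)CC[CH:7]=O`, C5 is the ketone carbon and holds the alkyne carbon C2. Two methylene groups separate C5 and the aldehyde carbon C7, which holds H7. In the products, C7 is bonded to C5, so a ring of four carbons has closed, and the former H7 sits on C2 in `C#[CH:2]`. Four bonds are involved: C7-C5 forms, C2-H7 forms, C7-H7 breaks, C5-C2 breaks.

B: And the shape of the saddle point?

A: C2, C5, C7 and H7 are the reacting atoms, and they form a ring of four atoms. Each of them gives up one partner and takes another within that ring.

B: Then what are the four distances in that ring?

A: The calculation gives 1.47 Å for C2-H7 and 2.13 Å for C7-C5 and 1.41 Å for C7-H7 and 2.17 Å for C5-C2 at the transition state.

B: Distances between unlike atom pairs are hard to set side by side. How much bonding is there in each contact?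

A: A word on terms: by bond order is meant the Wiberg bond order in the IAO basis, by charge the IAO charge, at B3LYP-D3(BJ)/def2-SVP on the data set's geometries. For the two new bonds, the bond order of C7-C5 at the transition state, 0.25, is smaller than that of C2-H7, 0.31. For the two old ones, the bond order of C5-C2 at the transition state, 0.29, is smaller than that of C7-H7, 0.36.

B: How far has each bond changed, counted as a share of its own change?

A: For the breaking pair the calculation says that C7-H7 stands at 60% of its change in bond order at the transition state, and C5-C2 stands at 72% of its change in bond order. For the forming pair, C2-H7 stands at 33% of its change in bond order, and C7-C5 stands at 28% of its change in bond order.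

B: Is bond breaking further along than bond making, then?

A: Bond by bond: C7-H7 is further along than C7-C5 at the transition state, and at the transition state, C5-C2 is further along than C2-H7. As one figure for the evenness of the four changes, the calculation gives a synchronicity of 0.75 at the transition state.

B: Where does the alkynyl carbon stand in charge, with its old bond and its new one both that low in bond order?

A: The calculation puts a charge of -0.33 e on C2 at the transition state, next to a charge of 0.38 e on C5.

B: And where does the saddle point lie between the two sides?

A: On that, on average the four forming and breaking bonds stand at 48% of their change in bond order, and this is a central transition state.

B: Now the energy. How high is the climb?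

A: The calculation gives a barrier in electronic energy at B3LYP-D3/TZVP in the gas phase (above the reactant as the data set optimised it on its own) that comes to 92.8 kcal/mol.

B: And the balance between the two sides?

A: It comes out as a reaction energy of 28.7 kcal/mol in electronic energy at B3LYP-D3/TZVP in the gas phase (between the molecules of the two sides, each as the data set optimised it on its own).

B: What does the way back cost?

A: For the back reaction the calculation gives a reverse barrier in electronic energy at B3LYP-D3/TZVP in the gas phase (above the separate products, each as the data set optimised it on its own) that comes to 64.1 kcal/mol.

The answer: a barrier of 92.8 kcal/mol in electronic energy at B3LYP-D3/TZVP in the gas phase (above the reactant as the data set optimised it on its own); a reaction energy of 28.7 kcal/mol in electronic energy at B3LYP-D3/TZVP in the gas phase (between the molecules of the two sides, each as the data set optimised it on its own).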